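Bonds to account for in `C[C:2](F)=[C:4]=O.C[C:8]1=[CH:6]C1>>C[C@:2]1(F)[C:4](=O)[C@H:6]2C[C@@:8]12C`: C2-C8 forms and C4-C6 forms, so that makes two new bonds, and none breaks outright. C2-C4 drops to a single bond. C6-C8 drops to a single bond as well.

The step drawn here, read from left to right, is a [2+2] cycloaddition of a ketene with an alkene to a cyclobutanone.

Now the partners, one at a time, and what each reacting atom bears. The ketene is `C[C:2](F)=[C:4]=O`. C2 bears a methyl group and a fluorine and is double-bonded to C4. C4 bears the oxygen and has no other substituent. Neither C2 nor C4 has a hydrogen on it. The alkene is `C[C:8]1=[CH:6]C1`, a three-membered ring made of C6, C8 and one methylene group, with the double bond between C6 and C8. C8 bears a methyl group. C6 bears one hydrogen. The methylene group is the neighbour that C6 and C8 have in common.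

Next, the pairing as drawn. Each new bond joins a carbon of the ketene to a carbon of the alkene. C2-C8 forms between the two carbons that each bear a methyl group. C4-C6 forms between the carbon bearing the oxygen and the ring carbon bearing the hydrogen. Fluorine and oxygen are the two heteroatoms in the whole step, and both stay where they are: the fluorine on C2, the oxygen on C4.

The product is `C[C@:2]1(F)[C:4](=O)[C@H:6]2C[C@:8]21C`. Its four-membered ring runs C2, C4, C6, C8 and back to C2. Its three-membered ring is still there, made of C6, C8 and the methylene group, and C6-C8 belongs to both rings. Going round the atoms in the product: C2 has the methyl group, the fluorine, C4 and C8 as neighbours. C4 is a ketone carbon between C2 and C6. C6 has the hydrogen, the methylene group, C4 and C8. C8 has the methyl group, the methylene group, C2 and C6. Three stereocentres are drawn, at C2, C6 and C8.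

A bond's progress is the share made of its change in Wiberg bond order from end to end of the path; the energies, electronic, in the gas phase, at B3LYP-D3(BJ)/def2-SVP, count from the complex of the two partners. 10.1 kcal/mol up to the saddle point, -62.6 kcal/mol from end to end of the path. The saddle point has C2-C8 at 3.04 Å (bond order 0.09) and C4-C6 at 1.93 Å (bond order 0.40). 24%: so far, on the mean, the two forming bonds have come at the saddle point; over 53 steps of the class, computed alike, the median is 41%, and the middle eight tenths run from 26% to 49%: this step lies under the lower end of that span. Of these steps the half with a reaction energy of -28.4 kcal/mol or under has its saddle points at a median of 30%, the other half at 47%: in this class the bonds have come less far at the saddle points of the more downhill steps; this step is of the more downhill half. The 87 classes computed alike, cut in three by their median reaction energies: in the most downhill third (-107.9 kcal/mol to -31.5 kcal/mol) the classes' saddle points lie at a median of 27%, in the middle third at 39%, in the third at the uphill end (-9.5 kcal/mol to +39.7 kcal/mol) at 51%; this step's class, at -28.4 kcal/mol, is of the middle third; for related steps textbooks know this direction, the more downhill the earlier the saddle point, as the Hammond postulate. In 0 of every 100 steps of this step's class the bond that stands in C2-C8's place is further along at the saddle point than the one in C4-C6's, in 100 the other way round; in 0 the two are level or no call can be made; in this step C4-C6 is the further along.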